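In the step `C/[N:4]=[N:6]/[C:1]1(C)CN[C:9]1=O>>C[N:4]1[N:6]=[C:1](C)CN[C:9]1=O`, a methyl group sits on N4, a second methyl group sits on C1, and a carbonyl group sits on C9. Its class: steps of two public data sets, computed anew, in which bonds between the same elements form, break and change their order in the same pattern. The reactant is a beta-lactam, a ring of four atoms made up of C1, a methylene group, a nitrogen bearing hydrogen, and the carbonyl carbon C9. C1 is a quaternary carbon: its four neighbours are N6, C9, the methyl carbon and the methylene carbon of the ring. N6 and N4 form an azo unit attached to the ring through N6, which bears no further group. N4 bears its methyl group and N6. C9 has three neighbours: C1, the ring nitrogen and the carbonyl oxygen. The ring nitrogen and the methylene group lie outside the set of reacting atoms. Neither side of the arrow carries a formal charge, and no hydrogen changes its place, so the step is an isomerisation. One bond forms and one breaks. C9-C1 breaks, which opens the lactam ring at the carbonyl carbon, and N4-C9 forms. C1-N6 rises to a double bond and N4-N6 drops to a single bond. At the saddle point the reacting atoms N4, N6, C1 and C9 form a ring of four atoms. The product holds a ring of six atoms, closed by the new N4-C9 bond: N4 now bears its methyl group, N6 and C9, and C9 stands between two nitrogens as the carbonyl carbon of a cyclic urea, while C1 keeps its methyl group. The geometries come from B3LYP-D3(BJ)/def2-SVP; the barriers, electronic energies in the gas phase, count from the minimum at the reactant end of the path. This step's barrier is 42.9 kcal/mol at B3LYP/def2-SVP and 42.6 kcal/mol at B3LYP-D3(BJ)/def2-SVP: it moves by -0.3 kcal/mol. Eight of ten of the 30 steps of its class computed alike show a move between -1.1 kcal/mol and +0.3 kcal/mol, with a median of -0.5 kcal/mol: this step lies inside that span. A small median move, -0.5 kcal/mol: what counts on a next step of this class computed alike is the allowance, 0.8 kcal/mol around the barrier at B3LYP/def2-SVP with the median added: it held in eight of ten or more of these steps. This step's own sum, 42.4 kcal/mol, misses its barrier at B3LYP-D3(BJ)/def2-SVP by 0.2 kcal/mol: within the allowance; with nothing added the two barriers lie 0.3 kcal/mol apart; this step is itself among the 30 steps counted.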